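Exam question: for the step `c12c(CCNCC2)nc(n[c:3]1[O-:1])Cc1ccccc1.C=C[CH2:2][Br:4]>>N1CCc2c(nc(Cc3ccccc3)n[c:3]2[O:1][CH2:2]C=C)CC1.[Br-:4]`, what is the barrier, and how long are O1-C2 and C2-Br4 at the saddle point?

The forecaster could see the structures, the bonds that change, the level and the medium, but it could see no number of the calculation. As drawn, the substrate carries its negative charge on O1, which is bonded to C3, and the allyl bromide carries Br4 on C2. O1-C2 forms and C2-Br4 breaks.

As drawn, the step is an SN2 attack on an alkyl halide by an aryloxide.

The forecaster pictured O1 attacking C2 from the back side, with bromide leaving from C2. The forecaster reasoned that the charge would be spread over O1 and the ring, and it judged the anion only moderately reactive. The forecaster expected the vinyl group to lower the barrier relative to a simple primary bromide. Bromide should also be a good leaving group. The forecaster inferred a figure for the barrier from these points.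

The forecaster expected the step to release energy, since a carbon-oxygen bond would be gained and bromide would be a stable anion. The spread of charge in the anion should make this release smaller. The forecaster concluded that the transition state should be early to central. The forecaster inferred a stretched C2-Br4 and a long O1-C2 from that.

A neural network potential named OrbMol v2 gave both geometries and energies.

Barriers start from the complex of both partners, in gas-phase electronic energy, save where noted.

Wiberg bond orders and charges come from GFN2-xTB.

For the height of the step, the calculation shows a barrier of 13.6 kcal/mol, and the blind forecast of 13.0 kcal/mol for the barrier lies 0.6 kcal/mol under the calculated value. The barrier rests on a single starting conformer.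

How far the two bonds have changed comes out in O1-C2 with a bond order of 0.27 at the saddle and C2-Br4 with a bond order of 0.48. The bond from the same oxygen to the ring appears as O1-C3 with a bond order of 1.41.

Now the lengths. The allyl bromide has C2-Br4 of length 1.99 Å in the path's first minimum. The breaking bond then shows a C2-Br4 length of 2.48 Å in the transition state, and the forecast of 2.35 Å for C2-Br4 is 0.13 Å shorter than the calculated value.

The product has O1-C2 measuring 1.46 Å at the end of the path. The forming bond stands with O1-C2 at 2.10 Å at the saddle; the guess of 2.02 Å for O1-C2 is 0.08 Å shorter than the calculated value. The potential was trained to match ωB97M-V/def2-TZVPD.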